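`CC(C)(C1CC1)[c:7]1[n:2][s:5][c:4](=O)[o:9]1`

The bonds to be broken, C7-O9 and S5-C4, are read from the labelled atoms of `CC(C)(C1CC1)[c:7]1[n:2][s:5][c:4](=O)[o:9]1>>CC(C)(C1CC1)[C:7]#[N+:2][S-:5].O=[C:4]=[O:9]`. As drawn, from left to right, this step is a loss of carbon dioxide from a 1,3,4-oxathiazol-2-one to a nitrile sulfide. The reactant `CC(C)([c:7]1[n:2][s:5][c:4](=O)[o:9]1)C1CC1` is built on a five-membered ring that holds one nitrogen, one sulfur, one oxygen and two carbons. Its atoms are linked in the sequence C7, N2, S5, C4, O9, and O9 is bonded to C7 as well. C4 bears a doubly bonded carbonyl oxygen outside the ring. C7 bears the one carbon substituent of the ring, a carbon with two methyl groups and a cyclopropyl group. Two molecules stand on the product side. In the nitrile sulfide `CC(C)([C:7]#[N+:2][S-:5])C1CC1`, C7 and N2 are joined by a triple bond, N2 bears a formal positive charge, and S5, the end of the chain, bears a formal negative charge. S5 has N2 as its sole neighbour there, whereas it has N2 and C4 as neighbours in the reactant. The second product, `O=[C:4]=[O:9]`, is carbon dioxide, with C4 doubly bonded to the carbonyl oxygen and to O9. C4-O9 rises to a double bond. No pair of atoms is newly joined on the product side. By reaction energy is meant the difference between the separate, relaxed molecules of the two sides; both levels are run on one set of geometries, from B3LYP-D3(BJ)/def2-SVP; the energies are electronic, in the gas phase. At B3LYP/def2-SVP this step's reaction energy is 9.2 kcal/mol; at B3LYP-D3(BJ)/def2-SVP it is 14.8 kcal/mol; the shift is +5.6 kcal/mol. Within the class, over 261 counted steps, the median shift is +4.8 kcal/mol and eight of ten fall between +4.5 kcal/mol and +5.3 kcal/mol; among those counted, this step lies over that span. On a further step of the class, the class's rule gives its reaction energy at B3LYP-D3(BJ)/def2-SVP as the one at B3LYP/def2-SVP plus 4.8 kcal/mol, usually to within 0.5 kcal/mol (how far the span above reaches from its median); what the margin covers is the shift's spread among the counted steps, not the error of either level. For this step the rule yields 9.2 kcal/mol plus 4.8 kcal/mol, that is 14.0 kcal/mol; at B3LYP-D3(BJ)/def2-SVP the calculation gives 14.8 kcal/mol; the difference, 0.8 kcal/mol, is outside the margin.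

How often such an estimate holds was counted on some computed cases of the class; for further cases it may hold less often.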